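The formyl member: `[CH:1]#[N+:4][S-:6].C[C:7](C)=[CH:5]C=O>>C[C:7]1(C)[CH:1]=[N:4][S:6][C@@H:5]1C=O`. The ethoxy member: `[CH:1]#[N+:4][S-:6].CCO[CH:5]=[C:7](C)C>>CCO[C@@H:5]1[S:6][N:4]=[CH:1][C:7]1(C)C`.

The pair shown is made of two reactions of a single class: from left to right as drawn, a 1,3-dipolar cycloaddition of a nitrile sulfide to an alkene each time.

Both reactions start from the same nitrile sulfide, the chain C1, N4, S6, with a triple bond C1-N4, a positive formal charge on N4 and a negative formal charge on S6. Its partner on the left-hand side is an alkene with the double bond C7-C5, in which C7 carries two methyl groups and C5 carries one hydrogen and one other group. The right-hand side of each reaction is a single uncharged molecule built on a five-membered ring of three carbons, one nitrogen and one sulfur. This product has two bonds that the left-hand side lacks, C1-C7 and S6-C5. No bond between two atoms is gone: C1-N4 is drawn as a double bond on the right-hand side, and C7-C5 drops to a single bond. The one group that is changed stands on C5, an atom whose bonds change. In the formyl member it is a formyl group, joined through its carbon; in the ethoxy member it is an ethoxy group, joined through its oxygen. It stays on C5 on the right-hand side, where C5 is a ring atom bonded to S6 and C7.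

Lower means more negative or less positive, and a lower member is named only where the two differ by more than 1.0 kcal/mol; both reaction energies are defined alike: the difference between the separate, relaxed molecules of the two sides, with the left-hand side subtracted; at neither level is a structure relaxed again: reactants and products stand as optimised at B3LYP-D3(BJ)/def2-SVP; only the level changes; the reaction energies stay electronic and in the gas phase.

At B3LYP/def2-SVP, -30.6 kcal/mol is computed as the reaction energy of the formyl member, -36.5 kcal/mol as that of the ethoxy member; the ethoxy member's reaction energy is the lower of the two, by 5.9 kcal/mol.

Taken at B3LYP-D3(BJ)/def2-SVP, the reaction energy is -39.1 kcal/mol in the formyl member's case and -44.8 kcal/mol in the ethoxy member's; the two differ by 5.7 kcal/mol, with the ethoxy member the lower.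

The difference, the ethoxy member's reaction energy less the formyl member's, is what a formal exchange would cost or give: the ethoxy member's reaction forwards together with the formyl member's backwards.

From B3LYP/def2-SVP to B3LYP-D3(BJ)/def2-SVP, -8.5 kcal/mol is the shift of the formyl member's reaction energy and -8.3 kcal/mol that of the ethoxy member's; the difference reads -5.9 kcal/mol at B3LYP/def2-SVP and -5.7 kcal/mol at B3LYP-D3(BJ)/def2-SVP and so changes by 0.2 kcal/mol.

Within the class (1,131 counted pairs from 621 reactions), signs aside, the median is 10.1 kcal/mol for a reaction energy's shift and 0.9 kcal/mol for a difference's change, and 1.9 kcal/mol bounds the change in eight pairs out of ten; a lower member can be named at B3LYP/def2-SVP in 879 pairs: at B3LYP-D3(BJ)/def2-SVP the same member is lower in 792, the other in 6, and the call is too close in 81; this pair was itself counted.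

If the pair is a new one of this class, carry the difference at B3LYP/def2-SVP over unchanged; eight times out of ten the difference at B3LYP-D3(BJ)/def2-SVP lies within 1.9 kcal/mol of that; the lower member stays the lower in 792 of 879 pairs that can be ranked; single reaction energies are shifted at least twice as much, 10.1 kcal/mol against 0.9 kcal/mol in the median; whether either level is right in itself, these counts do not say.

Held against that rule, this pair's difference changes by 0.2 kcal/mol, within the rule's 1.9 kcal/mol; the ranking is the same both times: the ethoxy member lies lower at B3LYP/def2-SVP and at B3LYP-D3(BJ)/def2-SVP.

How often such an estimate holds was counted on some computed cases of the class; for further cases it may hold less often.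

The reaction energies are better taken from ωB97M-V/def2-TZVP, which on the same geometries gives -49.1 kcal/mol for the formyl member and -52.9 kcal/mol for the ethoxy member.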